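Start with what the drawing shows. The reactant `O=C1NC[C@H:6]2C[N:9]12` is a bicycle: a three-membered ring made of N9, C6 and a methylene carbon, fused along the edge between C6 and N9 to a five-membered ring. That second ring holds a carbonyl carbon bonded directly to N9, an N-H nitrogen on the other side of the carbonyl, and a methylene group that leads back to C6. C6 is the ring-fusion carbon. It carries H6, two methylene neighbours and N9. With labels the step is `O=C1NC[C@H:6]2C[N:9]12>>O=C1NC[C-:6]2C[NH+:9]12`. Two bonds change. C6-H6 breaks and N9-H6 forms. C6 and N9 are directly bonded, so the reacting atoms make a ring of three atoms. In the product `O=C1NC[C-:6]2C[NH+:9]12` the drawing puts a negative formal charge on C6 and a positive one on N9, and the rest of the skeleton stays as drawn.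

What would one guess from that alone? The forecaster reasoned that a hydrogen moving between two directly bonded atoms should pass through a costly three-centred arrangement with both partial bonds bent. It thought that N9 would accept a proton poorly, since its lone pair was expected to be held tightly in the small ring and shared with the neighbouring carbonyl. The forecaster argued that the negative charge on C6 would find no group next to it able to take it up. The product should therefore lie high in energy, and the transition state was expected to look like the product and to stand not much above it, so the forecaster expected a high barrier. The forecaster assumed that C6-H6 would have to stretch before N9 could engage H6. It pictured a single motion through one transition state, and it expected no resting place on the way.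

Now the walk along the path, with two conventions fixed beforehand. On the energies, what follows is electronic energy at B3LYP-D3(BJ)/def2-SVP in the gas phase wherever nothing else is named, with each barrier counted from the minimum at the reactant end of the path. On the bonds, by bond order is meant the Wiberg bond order in the IAO basis, by charge the IAO charge.

The place to look near the reactant end is H6 and its distances to C6 and N9. There the calculation finds that 11% into the stretch of the path in which the bonds change, the electronic energy at B3LYP-D3(BJ)/def2-SVP in the gas phase stands at 46.7 kcal/mol above the minimum at the reactant end of the path; N9-H6 is 1.57 Å long (bond order 0.09), C6-H6 is 1.13 Å long (0.83).

Next, look at the same two distances at the top of the profile, where H6 sits between its two partners. According to the calculation, 55% into that stretch the energy stands at 67.6 kcal/mol; N9-H6 is 1.16 Å long (bond order 0.54), C6-H6 is 1.43 Å long (0.34). How high is that top? The calculation gives a barrier of 67.6 kcal/mol in electronic energy above the minimum at the reactant end of the path at B3LYP-D3(BJ)/def2-SVP in the gas phase. A second functional on the same geometry gives a barrier of 67.8 kcal/mol in electronic energy above the minimum at the reactant end of the path at ωB97M-V/def2-TZVP//B3LYP-D3(BJ)/def2-SVP in the gas phase. On the height, the blind forecast of 68.0 kcal/mol for the barrier in electronic energy above the minimum at the reactant end of the path at B3LYP-D3(BJ)/def2-SVP in the gas phase came out 0.4 kcal/mol too high, which counts as a hit.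

Where along the bond changes does the top lie? On that point, the blind forecast that the transition state would be late holds: judged by how far the bond changes have come, the transition state is late.

Is there any pause between the two bond changes? On the course of the path, the forecast that the path would run in one stage holds: along the path the bonds change in one stage.

That leaves the sequence of the two bonds to H6, and here the forecast that C6-H6 would change before N9-H6 along the path stays open: the calculation does not settle it.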